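What can be read off the drawing before any number is asked for? The reactant `C=[C:1]([O:8]O)/[C:4](C)=[CH:2]\N` carries the hydroperoxy group on C1 through O8. C1 also bears a terminal methylene group by a double bond and is joined by a single bond to C4. C4 holds a methyl group and is doubly bonded to C2, and C2 carries the amino group and one hydrogen. In the product `C=[C:1]=[C:4](C)[CH:2](N)[O:8]O` the hydroperoxy group sits on C2 beside the amino group. Four bonds are involved. C2-O8 forms. C1-O8 breaks. C4-C2 drops to a single bond. C1-C4 rises to a double bond, so C1 becomes the middle carbon of an allene. The reacting atoms C1, C4, C2 and O8 close a ring of four atoms at the transition state.

What would one expect from this alone? The forecaster reasoned that a shift of an oxygen group across three carbons should be a polarized event. It reasoned that the bond at C1 would stretch while positive charge spread over the three carbons, and that the amino group on C2 should help to carry that charge. The forecaster expected the loosening at C1 to come before the closing at C2. The forecaster thought that the oxygen would have to travel over the carbon unit before the new bond could close, so it expected a central transition state. The forecaster expected that the path would run in two stages, with loosening and then recombination. The forecaster judged that full charge separation would be costly in this medium, and it expected the help of the amino group to hold the barrier down.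

Before any of this can be tested, two conventions have to be known. For the energies, the level is B3LYP-D3(BJ)/def2-SVP in the gas phase and the energies are given in electronic energy, unless something else is named; a barrier is counted from the minimum at the reactant end of the path. For the bonds, by bond order is meant the Wiberg bond order in the IAO basis.

Where do the two bonds to O8 stand on the reactant side of the climb, and what has been paid there? The calculation finds that 24% into the stretch of the path in which the bonds change, the electronic energy at B3LYP-D3(BJ)/def2-SVP in the gas phase stands at 53.9 kcal/mol above the minimum at the reactant end of the path; C2-O8 is 2.35 Å long (bond order 0.12), C1-O8 is 1.84 Å long (0.62).

The next thing to look at is the region of the summit, where O8 hangs between its two carbon partners. There the calculation finds that 49% into that stretch the energy stands at 61.5 kcal/mol; C2-O8 is 2.13 Å long (bond order 0.33), C1-O8 is 2.12 Å long (0.29).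

How high is the summit itself? The calculation gives a barrier of 61.6 kcal/mol in electronic energy above the minimum at the reactant end of the path at B3LYP-D3(BJ)/def2-SVP in the gas phase. Does a second method on the same geometry change the answer? It gives a barrier of 62.6 kcal/mol in electronic energy above the minimum at the reactant end of the path at ωB97M-V/def2-TZVP//B3LYP-D3(BJ)/def2-SVP in the gas phase. On the height, the blind forecast of 30.0 kcal/mol for the barrier in electronic energy above the minimum at the reactant end of the path at B3LYP-D3(BJ)/def2-SVP in the gas phase came out 31.6 kcal/mol too low.

Which of the two bonds to oxygen moves when? On the sequence, the blind forecast that C1-O8 would change before C2-O8 along the path holds: along the path C2-O8 lags behind C1-O8.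

Where on the path does the summit lie? On its position, the forecast that the transition state would be central holds: judged by how far the bond changes have come, the transition state is central.

And how is the path divided? On its shape, the forecast that the path would run in two stages does not hold: the path runs in one stage.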